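Fluorine is the one atom other than hydrogen, carbon and the ether oxygen in `F/[CH:2]=[CH:9]\[CH2:8][O:6][CH:4]=[CH2:7]`, and it sits on C2, a reacting atom. C2 also carries one hydrogen and is double-bonded to C9, which carries one hydrogen as well. As drawn, the fluorine and C8 stand on the same side of that double bond. C8 is a methylene group that links C9 to the ether oxygen O6. On its other side O6 bears a vinyl group: C4, with one hydrogen, is double-bonded to C7, a methylene end. The molecule has no ring and no branch among its carbons, and the reacting atoms make up one unbranched chain, in the order C2, C9, C8, O6, C4, C7. Every substituent on the carbons of this chain, apart from the fluorine, is hydrogen.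

In the reaction, written in full as `F/[CH:2]=[CH:9]\[CH2:8][O:6][CH:4]=[CH2:7]>>F[C@@H:2]([CH2:7][CH:4]=[O:6])[CH:9]=[CH2:8]`, the two ends of the chain join: the new bond C7-C2 forms, and in the same step O6-C8 breaks. On the oxygen side, C4-O6 rises to a double bond and C7-C4 drops to a single bond. On the fluorine side, C8-C9 rises to a double bond and C9-C2 drops to a single bond.

The product is `[CH2:8]=[CH:9][C@@H:2](F)[CH2:7][CH:4]=[O:6]`, an aldehyde that also carries a vinyl group. O6 is its carbonyl oxygen and C4, which keeps its hydrogen, its carbonyl carbon. C7, still a methylene group, links C4 to C2. The fluorine stays on C2, which bears four different groups: fluorine, hydrogen, C7 and C9. The product is drawn with one defined configuration at this centre. C9 and C8 make up the vinyl group on C2, with C8 as its methylene end.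

A card of this reaction's class is counted over 51 reactions that we have computed ourselves, each with a path that joins its two ends; each is, as drawn, a Claisen-type [3,3]-sigmatropic rearrangement of an allyl vinyl or allyl aryl ether, sulfide or amine; all of them are computed here along the path that passes through a chair-shaped saddle point, start from a 6-substituted allyl vinyl ether, and vary in the (Z) group on the end carbon of the allyl part. The level is ωB97M-V/def2-TZVP//B3LYP-D3(BJ)/def2-SVP in the gas phase, the energies are electronic, and a barrier counts from the minimum at the reactant end of the path. Eight of ten barriers of the card lie between 31.1 kcal/mol and 34.0 kcal/mol; the median is 32.1 kcal/mol. How far such an estimate carries, the members show: left out in turn and given the median of the others, they are missed by 1.0 kcal/mol on the mean; for 96% of them the estimate lies within two kcal/mol. For this reaction the estimate, the median of the other members, is 32.2 kcal/mol. Calculated, the barrier is 32.0 kcal/mol. Against the card's middle eight tenths this barrier lies inside the span. At 0.2 kcal/mol too high, the estimate's miss is smaller than the card's mean error of 1.0 kcal/mol. At the saddle point, for C7-C2 eight of ten of the card's reactions have 2.35 Å to 2.44 Å, the card estimates 2.40 Å, and the calculation gives 2.33 Å; for O6-C8 eight of ten of the card's reactions have 1.90 Å to 2.01 Å, the card estimates 1.96 Å, and the calculation gives 1.93 Å. By how far its bonds have changed, this is a central transition state.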